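`C[C:4]1(C)[N:1]=[N:3][C:7](c2ccoc2)(c2ccoc2)[S:6]1`

Two bonds have to break, C4-N1 and N3-C7, in the step drawn as `C[C:4]1(C)[N:1]=[N:3][C:7](c2ccoc2)(c2ccoc2)[S:6]1>>C[C:4](C)=[S+:6][C-:7](c1ccoc1)c1ccoc1.[N:1]#[N:3]`.

As drawn, from left to right, this step is a loss of dinitrogen from a 2,5-dihydro-1,3,4-thiadiazole to a reactive thiocarbonyl ylide, which goes on to a thiirane in the Barton-Kellogg olefination.

The left side is one neutral molecule, a five-membered ring with two carbons, two nitrogens and one sulfur. Read round the ring, the atoms run C4, N1, N3, C7, S6, with a double bond between the two nitrogens and single bonds for the rest. C4 carries two methyl groups. C7 carries two furan rings, each joined through a carbon that has no bond to the furan oxygen.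

The right side holds two molecules. One is dinitrogen, built from N1 and N3 alone, and N1-N3 rises to a triple bond. The other is an open chain with S6 in the middle, and C4-S6 rises to a double bond. S6 bears a formal positive charge in this chain and C7 a formal negative charge, on neighbouring atoms, and each side of the step is neutral overall. The negative charge stands on the carbon that carries the furan rings, and the double bond to sulfur on the carbon that carries the methyl groups. C4 and C7 each have three bonded neighbours here, where the ring gave them four. Neither product holds a bond between two atoms that were unbonded in the ring.

In this class one molecule becomes two; everything here is at B3LYP-D3(BJ)/def2-SVP in the gas phase, the geometries and harmonic frequencies too; a reaction energy here is the product side's energy less the reactant side's, taken between the separate, relaxed molecules of the two sides. This step's reaction energy: 3.5 kcal/mol in electronic energy, -0.7 kcal/mol with zero-point energy; the correction is -4.2 kcal/mol. The correction is a change in zero-point energy, the energy that every vibration keeps even at absolute zero: one molecule ends as two, so some vibrations have turned into free motion, and the product side holds less zero-point energy. Taking every class together, over 8,144 computed steps in which one molecule becomes two, none larger than 24 non-hydrogen atoms, -3.8 kcal/mol is the median correction, and from -5.0 kcal/mol to -2.4 kcal/mol lie four in five; so a step of no known class is estimated by its electronic reaction energy less 3.8 kcal/mol, with 1.4 kcal/mol as the margin. For the 31 steps counted in this class alone the correction has a median of -4.5 kcal/mol and spans -5.0 kcal/mol to -4.2 kcal/mol in four cases of five; the step told here stands at the upper end of that range. For a further step of the class: take 4.5 kcal/mol off its electronic reaction energy to obtain the one with zero-point energy; margin 0.5 kcal/mol, that range's farthest reach from its median; such a margin covers the correction alone and says nothing of how accurate either reaction energy is. On this step the coarser rule gives -0.3 kcal/mol against -0.7 kcal/mol computed: 0.4 kcal/mol apart, inside the coarser rule's margin of 1.4 kcal/mol. The class's rule yields 3.5 kcal/mol less 4.5 kcal/mol, that is -1.0 kcal/mol, and leaves 0.3 kcal/mol to the computed -0.7 kcal/mol: inside the class's margin of 0.5 kcal/mol; the nearer estimate is the class's.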